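The forecaster's first thought on seeing `C(Nc1sc(nn1)C)(=O)c1csc(c1)[C@H]1[C@@H](C1)[N:8](CCC[CH2:2][Br:7])CC1CC1>>c1(sc(NC(=O)c2csc(c2)[C@H]2[C@H]([N+:8]3(CCC[CH2:2]3)CC3CC3)C2)nn1)C.[Br-:7]` was that N8 would attack the end carbon C2 of its own chain and push out bromide. The drawing shows a displacement of bromide by an amine of the same chain, which closes a ring.

In the reactant N8 carries three carbon groups: the cyclopropane ring that bears the thiophene, a cyclopropylmethyl group, and the four-carbon chain that holds Br7 on C2. On the other side of the arrow, N8 has a formal positive charge and bromide stands alone as an anion. Two bonds change: N8-C2 forms and C2-Br7 breaks. The new ring of the drawn product has five atoms. The amide and the thiadiazole stand outside the bonds that change.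

The forecaster reasoned that a neutral molecule would have to make separated charges here. It thought that nothing in the gas phase would ease those developing ions. The tether should hold the nitrogen near its target, and the forecaster judged that this would help. An open primary carbon and a good leaving group should lower the barrier as well. Against that, the two branched groups on the nitrogen should hinder the attack, and the five-membered closure should force a bent approach. The forecaster thought that the cyclopropyl carbon bearing the thiophene would also weaken the nitrogen slightly. After weighing these points, the forecaster guessed a figure for the barrier. It expected a late transition state, with the carbon-bromine bond well stretched and the new bond well formed, and the forecaster guessed a length for each.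

Both geometries and energies were obtained with the neural network potential OrbMol v2. The zero is the path's first minimum, in gas-phase electronic energy.

The climb comes out as a barrier that comes to 28.7 kcal/mol. The blind guess of 23.0 kcal/mol for the barrier lies 5.7 kcal/mol under the calculated value. Beside it the calculation places a reaction energy of 8.8 kcal/mol between the path's two minima, the products staying together as an ion pair. The path was followed from a single starting conformer.

Now for the bonds themselves. The bond orders are Wiberg's, taken from GFN2-xTB. The saddle point carries an N8-C2 bond order of 0.37 in the transition state and a C2-Br7 bond order of 0.50.

The lengths give the same two bonds in ångströms, beginning with the bond to bromine. The optimised reactant has C2-Br7 of length 1.95 Å at the reactant end of the path, and the saddle point has C2-Br7 measuring 2.57 Å in the transition state. The forecast of 2.60 Å for C2-Br7 is 0.03 Å longer than the calculated value.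

The new bond comes next. The product has N8-C2 measuring 1.53 Å at the product end, and the saddle point has N8-C2 of length 1.98 Å at the saddle point. The guess of 2.10 Å for N8-C2 is 0.12 Å longer than the calculated value. The potential was built to copy ωB97M-V/def2-TZVPD. The reaction energy is uphill only because nothing solvates the ions in the gas phase: in a polar solvent such a ring closure runs downhill, to the ammonium salt.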